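On seeing the two structures, the forecaster thought of an oxygen atom handed from a peroxide to a sulfur. It reasoned that the sulfur lone pair would reach for the outer peroxide oxygen. The forecaster judged the sulfur to be a good, soft nucleophile, though it thought that the neighbouring double bond would take up some of the lone pair. The forecaster assumed that counting from a pre-formed complex would remove the penalty of bringing two molecules together. The barrier was therefore expected to reflect the intrinsic electronic cost alone. On geometry, the forecaster pictured a sulfur-oxygen contact that would still be long at the saddle point. It reasoned that the proton would migrate only once the peroxide bond had given way, so the distance from the proton to the carbonyl oxygen should also still be long. The forecaster inferred from these two lengths, and from an oxygen transfer that it expected to be exergonic, that the transition state would be early.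

What has to be known before any number is read? Which molecule is which: partner A is `C/C=C/[S:5]C`, which bears S5, and partner B is `C[C:1](=[O:2])[O:9][OH:7]`, which bears C1, O2, H7, O7 and O9. As drawn, S5-O7 forms and O7-O9 breaks, while H7 leaves O7 for O2 in the same step.

How long is the new contact to sulfur at the saddle point? The optimised structure has S5-O7 at 2.09 Å at the transition state, against S5-O7 at 1.53 Å at the product end of the path. The blind forecast of 2.05 Å for S5-O7 at the transition state came out 0.04 Å too short, which counts as a hit. Where does the proton stand? The same structure shows H7-O2 at 1.64 Å, and H7-O2 at the transition state, 1.64 Å, is longer than O7-H7, 1.01 Å. On that distance to the carbonyl oxygen, the blind forecast of 1.50 Å for H7-O2 at the transition state came out 0.14 Å too short, which counts as a hit. And the peroxide bond? The path starts with O7-O9 at 1.43 Å at the reactant end of the path and reaches O7-O9 at 1.87 Å at the transition state.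

Lengths alone do not say how far a bond has changed, and a convention is needed for that: bond orders are Wiberg bond orders in the IAO basis and charges are IAO charges, at B3LYP-D3(BJ)/def2-SVP. By this measure S5-O7 has covered 41% of the way to its product bond order at the transition state, and O7-O9 has covered 53% of the way to its product bond order. For the two bonds to the proton, H7-O2 has covered 16% of the way to its product bond order, and O7-H7 has covered 11% of the way to its product bond order. Which atoms move in the mode that crosses the saddle point? The structure has a single imaginary frequency of 328i cm-1; of the stretching of the four forming and breaking bonds in the imaginary mode, S5-O7 makes up 49%, and of the stretching of the four forming and breaking bonds in the imaginary mode, O7-O9 makes up 47%. As for the sequence, along the path S5-O7 changes before H7-O2, and along the path O7-O9 changes before O7-H7. What does all this come to for the four bonds as a set? In the calculation, on average the four forming and breaking bonds stand at 30% of their change in bond order at the transition state. Concerning the place of the saddle point on the path, the blind forecast that the transition state would be early holds: the transition state is early.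

Does charge move with the oxygen? Sulfur carries a charge of 0.18 e on S5 at the reactant end of the path and a charge of 0.52 e on S5 at the transition state. The departing oxygen carries a charge of -0.16 e on O9 at the reactant end of the path and a charge of -0.36 e on O9 at the transition state.

Now the energies, and with them the question of what is counted from where: unless something else is named, an energy here is a free energy (harmonic, 1 M) at ωB97M-V/def2-TZVP on geometries from B3LYP-D3(BJ)/def2-SVP in the gas phase, and a barrier is counted from the complex of the two partners. Which partner pays for reaching the saddle-point shape? Here the electronic distortion energy of partner B at B3LYP-D3(BJ)/def2-SVP in the gas phase, 29.6 kcal/mol, is larger than that of partner A, 0.5 kcal/mol. The bookkeeping closes, for the 0.5 kcal/mol of electronic energy to distort partner A, the 29.6 kcal/mol of electronic energy to distort partner B and the electronic interaction energy of -22.4 kcal/mol between them add up to the barrier of 7.7 kcal/mol in electronic energy above the separated molecules at B3LYP-D3(BJ)/def2-SVP in the gas phase. Where does the path end? The products lie at a reaction energy in free energy (harmonic, 1 M) between the minima at the two ends of the path at ωB97M-V/def2-TZVP//B3LYP-D3(BJ)/def2-SVP in the gas phase that comes to -51.1 kcal/mol. What remains is the height of the climb itself, for which the calculation finds a barrier in free energy (harmonic, 1 M) above the complex of the two partners at ωB97M-V/def2-TZVP//B3LYP-D3(BJ)/def2-SVP in the gas phase that comes to 21.4 kcal/mol. The blind forecast of 15.0 kcal/mol for the barrier in free energy (harmonic, 1 M) above the complex of the two partners at ωB97M-V/def2-TZVP//B3LYP-D3(BJ)/def2-SVP in the gas phase came out 6.4 kcal/mol too low.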